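Bonds to make and break, for the step `C[CH:6](C)[C:2](C)(C)[O:5][CH:8]=[O:3]>>C[C:6](C)=[C:2](C)C.[O:5]=[CH:8][OH:3]`: H6-O3 forms, H6-C6 and C2-O5 break. As drawn, from left to right, this step is an ester pyrolysis (syn elimination of an acid from a carboxylic or carbonic ester).

The reactant is a formate ester. O5 links the formyl carbon C8 to C2, and O3 is the doubly bonded oxygen on C8. C8 also carries its own hydrogen, and that hydrogen stays on C8 throughout. On the alkyl side, C2 bears two methyl groups, O5 and C6. C6 is the neighbouring carbon, with two methyl groups of its own and H6, its one hydrogen. The two bonds that break therefore sit on adjacent carbons: H6-C6 on C6, C2-O5 on C2. The four methyl groups carry no labels, and none of their bonds changes. No atom has a formal charge as drawn, on either side.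

Note for later: the oxygen that takes H6 is O3, the one with no bond to C2, while O5 is the oxygen that parts from C2. At the saddle point the reacting atoms form a ring of six atoms: H6, O3, C8, O5, C2 and C6.

One molecule gives two. C6-C2 rises to a double bond, each of its ends bearing two methyl groups, and this alkene is tetramethylethene. O5-C8 rises to a double bond and C8-O3 drops to a single bond, which gives formic acid, with O5 as its carbonyl oxygen and O3 as its hydroxyl oxygen bearing H6.

Gas phase, electronic energies, barriers from the reactant at its lowest located minimum; the geometries come from B3LYP-D3(BJ)/def2-SVP. From B3LYP-D3(BJ)/def2-SVP to B3LYP-D3(BJ)/def2-TZVP this step's barrier goes from 40.8 kcal/mol to 39.3 kcal/mol: by -1.5 kcal/mol. Its class, 151 steps computed alike, has a median of -1.1 kcal/mol for that change, with eight of ten from -1.7 kcal/mol to 0.0 kcal/mol: this step lies inside that span. In eight of ten or more of these steps the class's median, added to the barrier at B3LYP-D3(BJ)/def2-SVP, gave the barrier at B3LYP-D3(BJ)/def2-TZVP to within 1.1 kcal/mol: on a next step of the class computed alike allow for that much. On this step itself 40.8 kcal/mol with the median added gives 39.7 kcal/mol, 0.4 kcal/mol from the 39.3 kcal/mol at B3LYP-D3(BJ)/def2-TZVP: within that allowance; without the median added the miss is 1.5 kcal/mol; this step is one of the 151 steps counted.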